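Let us begin with what we have drawn on the board: `C1(CCCCC1)(c1cn(-c2cccc(Cl)c2)nn1)[OH:9].CC(C)[C:6](=O)[n+:5]1ccc(N2CCCC2)cc1.O=[C:7](C(C)C)[O-:2]>>c1c(Cl)cccc1-n1nnc(C2([O:9][C:6](C(C)C)=O)CCCCC2)c1.C([C:7]([OH:2])=O)(C)C.c1c(N2CCCC2)cc[n:5]c1`. The drawing shows an acyl transfer from an acyl pyridinium ion to an alcohol, with a carboxylate taking the proton. The substrate carries O9 and H9 as its hydroxyl group, on a carbon that belongs to a cyclohexane ring and also bears a triazole. The isobutyryl pyrrolidinopyridinium has its formal positive charge on N5, and its acyl carbon C6 is bonded to that nitrogen. The isobutyrate has its formal negative charge on O2, which is bonded to C7. In the products, O9 is bonded to C6 in the ester, the former H9 sits on O2 in the acid, and N5 is the neutral ring nitrogen of the pyridine. O9-C6 and H9-O2 form, while C6-N5 and O9-H9 break.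

The forecaster saw the structures, the changing bonds, the method and the questions, and no number. The forecaster reasoned that the reactants should lie together as a tight ion pair in the gas phase. It reasoned that the carboxylate would have to give up part of that electrostatic contact to take the proton. The forecaster thought that the pyrrolidino donor would make C6 less electrophilic. It argued that the triazole would slightly lower the nucleophilicity of O9. The forecaster judged that the isopropyl group and the cyclohexane ring would hinder the approach. The charge neutralisation was thought to offset part of this. The forecaster then guessed a figure for the barrier.

For the proton, the forecaster argued that a bare carboxylate should be a strong base in the gas phase. It reasoned that a tertiary alcohol would be far less acidic than a carboxylic acid unless O9 were bonding to C6. The forecaster reasoned that O9 would become strongly acidic as it engaged C6. It expected H9 to sit nearer O2 than O9 in the transition state, and it guessed a length for each of those bonds.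

We turn to the calculation. OrbMol v2 (a neural network potential) yielded both energies and geometries. The potential imitates ωB97M-V with def2-TZVPD. A small network taught on like steps at the potential's target DFT level adjusted the electronic energies and left the geometries unchanged. Numbers mean gas-phase electronic energy, counted from the minimum on the reactant side; at the start of the path the molecules lie together as a single complex.

How high is this step? The computation returns an activation barrier of 11.9 kcal/mol, and the blind forecast of 15.0 kcal/mol for the barrier ended up 3.1 kcal/mol too high. Across the step we have an energy change of -14.5 kcal/mol, from one end of the path to the other, with the products together as one complex. Only one starting arrangement and conformer of the partners was followed.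

Now the bonds. GFN2-xTB supplied the bond orders, of Wiberg's kind. At C6 we compare C6-N5 measuring 1.47 Å in the path's first minimum with O9-C6 at 1.35 Å in the path's last minimum. The saddle point has O9-C6 of length 1.96 Å at the saddle point, beside C6-N5 at 1.53 Å at the saddle point. Its bond orders give us O9-C6 with a bond order of 0.33 and C6-N5 with a bond order of 0.82. On the carboxylate we find C7-O2 with a bond order of 1.31. Around the proton we read O9-H9 with a bond order of 0.36 and H9-O2 with a bond order of 0.46.

Now the lengths around H9. The alcohol gives us O9-H9 measuring 1.01 Å at the start of the path. Next comes O9-H9 measuring 1.23 Å in the transition state, and the guess of 1.33 Å for O9-H9 came out 0.10 Å too long. The acid gives us H9-O2 measuring 0.98 Å at the product end. Beside it we set H9-O2 measuring 1.18 Å at the saddle, and the guess of 1.12 Å for H9-O2 came out 0.06 Å too short. Zero-point energy is left out of the electronic energies, while a hydrogen moves in this step. At the end of this path the pyridine has left the carbon; a shallow tetrahedral adduct on the way is not ruled out at the reference level.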